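Phenyl member: `C[C:3](c1ccccc1)=[N+:2]=[N-:7].N#C[C:5]#[CH:9]>>C[C@@:3]1(c2ccccc2)[N:2]=[N:7][C:5](C#N)=[CH:9]1`. Acetyl member: `CC(=O)[C:3](C)=[N+:2]=[N-:7].N#C[C:5]#[CH:9]>>CC(=O)[C@@:3]1(C)[N:2]=[N:7][C:5](C#N)=[CH:9]1`. Taken from left to right as drawn, the one reaction is a 1,3-dipolar cycloaddition of a diazo compound to an alkyne and so is the other.

One change separates the two: where the phenyl member has a phenyl group on C3, the acetyl member has an acetyl group, joined to C3 through its carbonyl carbon, with the oxygen on that carbon. C3 is itself an atom whose bonds change, so the varied group sits directly on such an atom, on the left-hand side and on the right-hand side alike. On the left-hand side of each member stand two molecules. One is the diazo compound, with C3 double-bonded to N2, N2 double-bonded to N7, a positive formal charge on N2 and a negative one on N7. The other is the alkyne, whose C5 carries a cyano group and whose C9 carries a hydrogen. On the right-hand side of each member stands one molecule, a five-membered ring of C3, N2, N7, C5 and C9, with both formal charges gone. Two bonds are new there, C3-C9 and N7-C5. None of the drawn bonds breaks. C3-N2 drops to a single bond, and the C9-C5 triple bond is a double bond on the right-hand side.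

A reaction energy is, for both members, the difference between the separate, relaxed molecules of the two sides, left-hand side subtracted from right-hand side; only the kind of energy changes; level and medium stay B3LYP-D3(BJ)/def2-SVP and the gas phase; a difference of 1.0 kcal/mol or less is too close to call; above that, the lower reaction energy is the more negative or less positive one; the same structures, optimised at B3LYP-D3(BJ)/def2-SVP, are used for both kinds of energy, and the harmonic frequencies come from that level; a molecule's zero-point-corrected energy takes in, beside the electronic energy, the energy that its harmonic vibrations keep at absolute zero. Taken in electronic energy, the reaction energy is -46.9 kcal/mol in the phenyl member's case and -43.5 kcal/mol in the acetyl member's, so that the phenyl member lies 3.4 kcal/mol lower. In the zero-point-corrected energy the reaction energy of the phenyl member is -42.9 kcal/mol and that of the acetyl member -39.5 kcal/mol: the phenyl member is lower in reaction energy by 3.4 kcal/mol. The acetyl member's reaction energy less the phenyl member's equals the energy of an exchange on paper, in which the acetyl member's reaction runs forwards and the phenyl member's backwards. As the kind of energy changes, the phenyl member's reaction energy shifts by +4.0 kcal/mol, the acetyl member's by +4.0 kcal/mol: the difference stays at +3.4 kcal/mol, the same to the tenth. The count for this class covers 329 pairs built from 315 reactions: a reaction energy shifts by 4.7 kcal/mol in the median, a difference by 0.2 kcal/mol (sizes only); eight in ten differences change by 0.5 kcal/mol at most; of 261 pairs with a lower member in electronic energy, that member is still the lower in the zero-point-corrected energy in 257, the other one in none, and the call is too close in 4; this pair is part of that count. If a further pair from the class is to be judged, the difference in electronic energy serves as the estimate in the zero-point-corrected energy, to within 0.5 kcal/mol eight times out of ten; of the 261 ranked pairs the ranking survives in 257; single reaction energies are shifted at least twice as much, 4.7 kcal/mol against 0.2 kcal/mol in the median; agreement between the two settings is counted; the accuracy of the harmonic treatment is a separate matter. In this pair the difference is the same to the tenth at both settings, within the rule's 0.5 kcal/mol; the phenyl member stays the lower member, in electronic energy and in the zero-point-corrected energy.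

How often such an estimate holds was counted on some computed cases of the class; for further cases it may hold less often.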